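In `CO[B:1](OC)[CH2:9]/[CH:8]=[CH:7]/c1cccc(F)c1>>CO[B:1](OC)[C@@H:7](c1cccc(F)c1)[CH:8]=[CH2:9]`, B1 bears two methoxy groups on each side of the arrow, and the reacting carbons C9, C8 and C7 form an unbranched chain with a fluorinated phenyl ring on C7. As drawn, from left to right, this step is a 1,3-borotropic shift of an allylboron compound. The fluorine stands meta to the ring carbon bonded to C7. The reactant is a dimethyl boronic ester in which B1 is joined to C9, a methylene carbon at the end of the chain remote from the ring. C9 is bonded to C8, and C8 and C7 share the double bond of the chain, each bearing one hydrogen. That double bond is drawn trans, with C9 and the aryl ring on opposite sides. The product is again a dimethyl boronic ester, now with B1 joined to C7. C7 carries four different substituents, namely B1, the aryl ring, C8 and one hydrogen, and the drawing gives this stereocentre one definite configuration. C8 and C9 make up a vinyl group, with C9 as its methylene end. B1-C7 is the new bond on the product side. B1-C9 breaks, and boron passes from C9 to C7. C9-C8 rises to a double bond, and C8-C7 drops to a single bond. One set of geometries, optimised at B3LYP-D3(BJ)/def2-SVP, serves both levels; all energies are electronic energies in the gas phase; a reaction energy is the difference between the reactant and the product, each at its lowest located minimum. This step's reaction energy reads 7.9 kcal/mol at B3LYP/def2-SVP and 5.7 kcal/mol at B3LYP-D3(BJ)/def2-SVP: a shift of -2.2 kcal/mol. Among the 211 steps counted for this class, the shift has its median at -1.9 kcal/mol; -2.9 kcal/mol to -0.8 kcal/mol holds eight of ten; this step is among those counted and lies inside that span. With a further step of this class in hand, its reaction energy at B3LYP/def2-SVP less 1.9 kcal/mol stands for the one at B3LYP-D3(BJ)/def2-SVP, with a margin of 1.1 kcal/mol (how far the span above reaches from its median); what the margin covers is the shift's spread among the counted steps, not the error of either level. Worked on this step, 7.9 kcal/mol less 1.9 kcal/mol makes 6.0 kcal/mol; at B3LYP-D3(BJ)/def2-SVP the calculation gives 5.7 kcal/mol; the difference, 0.3 kcal/mol, is inside the margin.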